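Student: How close can someone get to this transition state from the structures alone, before any calculation has been done?

Tutor: Let us take it slowly and start with the forecaster. It could see the structures, the bonds that change, the level and the medium, and it could see no number from the calculation. Here is the reaction it was looking at: `O=C1CC[N+:6](=[CH2:3])[N-:5]1.C[C:2]([N+](=O)[O-])=[CH2:1]>>C[C@@:2]1([N+](=O)[O-])[N:5]2C(=O)CC[N:6]2[CH2:3][CH2:1]1`. As drawn, from left to right, this step is a 1,3-dipolar cycloaddition of an azomethine imine to an alkene. Partner A is `[CH2:3]=[N+:6]1CCC(=O)[N-:5]1`, which bears C3, N5 and N6, and partner B is `[CH2:1]=[C:2](C)[N+](=O)[O-]`, which bears C1 and C2.

Read the drawing with me. In partner A the ring has five members. Its atoms are the carbonyl carbon, two methylene carbons and two nitrogens. N5 bears the formal minus charge and is bonded to the carbonyl carbon, while N6 bears the formal plus charge and carries C3 as a doubly bonded methylene end. In partner B, C1 is the methylene end of the alkene, and C2 carries the methyl group and the nitro group. Two bonds form, C3-C1 and N5-C2. On the way, C3-N6 and C1-C2 each drop to a single bond. In the product a second five-membered ring is fused to the first.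

With that drawing in view, the forecaster reasoned that the nitro group would dictate how the two bonds develop. It expected the contact of C3 with C1 to be the productive one because that contact should push electron density toward the nitro group on C2. The forecaster argued that N5-C2 should be retarded because C2 would become a quaternary centre and the lone pair on N5 would be partly delocalised into the carbonyl. It expected C3-C1 to look like a typical partly formed carbon-carbon bond and N5-C2 to be much longer. The forecaster inferred a figure for the barrier from a dipole it judged polarised and an alkene it judged activated. It concluded that one bond advanced and one hardly begun would average out to a central transition state.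

Now we open the calculation and take one item at a time, so that each number can be set against what was said about it. The geometry comes first, since that is where the drawing leads us. The optimised saddle point has a single imaginary frequency of 379i cm-1. Of the stretching of the two forming bonds in the imaginary mode, C3-C1 makes up 89%. Take the carbon-carbon contact: the structure has C3-C1 at 2.06 Å at the transition state. The forecast of 2.12 Å for C3-C1 turned out 0.06 Å too long, which counts as a hit. At the other end of the dipole, the same structure has N5-C2 at 2.45 Å. The forecast of 2.50 Å for N5-C2 turned out 0.05 Å too long, which counts as a hit. To give those two lengths a scale, the path ends with C3-C1 at 1.53 Å at the product end of the path and N5-C2 at 1.42 Å.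

With the geometry in hand, we can ask how high the saddle point stands. What follows is electronic energy at PBE0-D3(BJ)/def2-TZVP on geometries from B3LYP-D3(BJ)/def2-SVP in the gas phase, with each barrier counted from the separated molecules, wherever nothing else is named. The climb comes out as a barrier of 9.3 kcal/mol above the complex of the two partners, in electronic energy at PBE0-D3(BJ)/def2-TZVP//B3LYP-D3(BJ)/def2-SVP in the gas phase. The other figure to keep in mind is a barrier of -0.1 kcal/mol above the separated molecules, in electronic energy at PBE0-D3(BJ)/def2-TZVP//B3LYP-D3(BJ)/def2-SVP in the gas phase. The blind forecast of 9.5 kcal/mol for the barrier in electronic energy above the separated molecules at PBE0-D3(BJ)/def2-TZVP//B3LYP-D3(BJ)/def2-SVP in the gas phase turned out 9.6 kcal/mol too high. The minus sign means that the saddle point lies below the separated molecules, which first bind to a complex 9.4 kcal/mol below them. For the whole step the calculation gives a -46.1 kcal/mol reaction energy between the separate, relaxed molecules of the two sides, in electronic energy at PBE0-D3(BJ)/def2-TZVP//B3LYP-D3(BJ)/def2-SVP in the gas phase.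

What does reaching the saddle point cost each partner? The electronic distortion energy of partner A at B3LYP-D3(BJ)/def2-SVP in the gas phase, 11.1 kcal/mol, is larger than that of partner B, 9.5 kcal/mol. Against that cost stands an electronic interaction energy of -25.4 kcal/mol between the two distorted partners at the transition state at B3LYP-D3(BJ)/def2-SVP in the gas phase. Now the frontier orbitals of the two partners. The gap from the HOMO of partner B to the LUMO of partner A at B3LYP-D3(BJ)/def2-SVP, 6.4 eV, is larger than the gap from the HOMO of partner A to the LUMO of partner B at B3LYP-D3(BJ)/def2-SVP, 3.7 eV.

Our remaining question is how far the bonds have come. By bond order is meant the Wiberg bond order in the IAO basis, by charge the IAO charge, at B3LYP-D3(BJ)/def2-SVP. Partner A has given up 0.15 e of charge at the transition state, and partner B has taken up 0.15 e of charge at the transition state. For the two forming bonds the structure shows a bond order of 0.47 for C3-C1 at the transition state and a bond order of 0.19 for N5-C2. The two drawn double bonds stand at a bond order of 1.32 for C3-N6 and a bond order of 1.44 for C1-C2. C3-C1 stands at 46% of its change in bond order, and N5-C2 stands at 18% of its change in bond order. The two forming bonds have made 32% of their change in bond order on average. The blind forecast that the transition state would be central does not hold: the transition state is early.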